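Let us start with what stands on the board: `CC[C@H:7]([CH2:5]C1CC1)[N+:9](C)(C)[O-:1]>>CC/[CH:7]=[CH:5]/C1CC1.C[N:9](C)[OH:1]`. N9 carries two methyl groups and O1, with a formal positive charge on N9 and a formal negative charge on O1. C7, bonded to N9, bears an ethyl group and C5. C5 in turn bears a cyclopropyl ring and H5. Reading across the arrow, H5-O1 forms, H5-C5 breaks and C7-N9 breaks, and C5-C7 rises to a double bond. The step drawn here, read from left to right, is a Cope elimination.

How high is the climb to the saddle point of this step? And which number do we mean when we say "the barrier", given that one saddle point can be quoted in several kinds of energy and from more than one starting place? Let us fix our terms: unless something else is named, barriers are counted from the reactant at its lowest located minimum and given in electronic energy, in the gas phase, at ωB97M-V/def2-TZVP//B3LYP-D3(BJ)/def2-SVP.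

Bare electronic energy is where we begin, and the calculation has a 25.8 kcal/mol barrier above the reactant at its lowest located minimum, in electronic energy at ωB97M-V/def2-TZVP//B3LYP-D3(BJ)/def2-SVP in the gas phase. Zero-point energy is the next term to bring in, and with it we write a 21.1 kcal/mol barrier above the reactant at its lowest located minimum, in electronic energy with zero-point energy at ωB97M-V/def2-TZVP//B3LYP-D3(BJ)/def2-SVP in the gas phase. Enthalpy comes next on the board, with a 21.4 kcal/mol barrier above the reactant at its lowest located minimum, in enthalpy at ωB97M-V/def2-TZVP//B3LYP-D3(BJ)/def2-SVP in the gas phase. Then we write down free energy, with a 20.2 kcal/mol barrier above the reactant at its lowest located minimum, in free energy (harmonic, 1 atm) at ωB97M-V/def2-TZVP//B3LYP-D3(BJ)/def2-SVP in the gas phase.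

Now the soft vibrations. The treatment of low modes after Grimme gives each vibration an entropy between that of a harmonic oscillator and that of a free rotor, the softer the vibration the closer to the rotor, while zero-point energy and enthalpy stay harmonic. That treatment brings us to a 20.5 kcal/mol barrier above the reactant at its lowest located minimum, in free energy (low modes after Grimme, 1 atm) at ωB97M-V/def2-TZVP//B3LYP-D3(BJ)/def2-SVP in the gas phase.

One term remains, the standard state. For the harmonic treatment we write a 20.2 kcal/mol barrier above the reactant at its lowest located minimum, in free energy (harmonic, 1 M) at ωB97M-V/def2-TZVP//B3LYP-D3(BJ)/def2-SVP in the gas phase. For the treatment of low modes, the entry on the board is a 20.5 kcal/mol barrier above the reactant at its lowest located minimum, in free energy (low modes after Grimme, 1 M) at ωB97M-V/def2-TZVP//B3LYP-D3(BJ)/def2-SVP in the gas phase.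

From where do we count all this? The reactant is one molecule, which leaves us no pair of partners to separate. The path has a minimum at its reactant end, a starting point of its own. Counting from there, we write a 27.2 kcal/mol barrier above the minimum at the reactant end of the path, in electronic energy at ωB97M-V/def2-TZVP//B3LYP-D3(BJ)/def2-SVP in the gas phase.

Where does the step lead? The step shows a reaction energy that comes to -5.9 kcal/mol between the minima at the two ends of the path, in electronic energy at B3LYP-D3(BJ)/def2-SVP in the gas phase. It shows a reaction energy that comes to -2.1 kcal/mol between the minima at the two ends of the path, in electronic energy at ωB97M-V/def2-TZVP//B3LYP-D3(BJ)/def2-SVP in the gas phase.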